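The bonds to be made and broken stand in the labelled reaction `[BH3-:5][NH3+:6].C/[N:2]=[CH:8]/c1cccc(OC(F)(F)F)c1>>[BH2:5][NH2:6].C[NH:2][CH2:8]c1cccc(OC(F)(F)F)c1`. Two bonds form, H6-N2 and H5-C8, and two break, H6-N6 and B5-H5. The step drawn here, read from left to right, is a transfer of two hydrogens from an amine borane to an imine.

The amine borane `[BH3-:5][NH3+:6]` is a single boron-nitrogen unit. B5 carries three hydrogens, H5 among them, and N6 carries three hydrogens, H6 among them. As drawn, B5 bears the formal negative charge and N6 the formal positive charge. Only one hydrogen from each of these two atoms takes part: H5 on the boron side and H6 on the nitrogen side. The other two hydrogens on B5 and the other two on N6 stay in place.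

The imine `C/[N:2]=[CH:8]/c1cccc(OC(F)(F)F)c1` brings the double bond C8-N2. N2 bears a methyl group and carries no hydrogen. C8 bears one hydrogen and a benzene ring, joined directly to it. That six-membered ring carries a trifluoromethoxy group at the meta position, counted from the ring carbon that holds C8. The group is attached to the ring through its oxygen atom, and its three fluorines stand on its carbon. The reacting atoms of the imine are therefore flanked by a methyl group on the nitrogen end and by the substituted ring on the carbon end.

H6 moves from N6 to N2, and H5 moves from B5 to C8, in the same step. C8-N2 drops to a single bond. N2 then holds the methyl group, the former H6 and C8, which makes the organic product the secondary amine `C[NH:2][CH2:8]c1cccc(OC(F)(F)F)c1`. C8 has become a methylene carbon: it holds its original hydrogen, the former H5, the ring and N2. On the other side stands `[BH2:5][NH2:6]`, in which B5 and N6 remain bonded to each other and keep two hydrogens each. The formal charges of the amine borane are gone from this drawn product, and both products are neutral as drawn.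

Counted from the complex of the two partners, the energies are electronic, at B3LYP-D3(BJ)/def2-SVP in the gas phase; how far a bond has come is measured by the share made of its change in Wiberg bond order from end to end of the path. The step has a barrier of 19.7 kcal/mol and a reaction energy of -17.9 kcal/mol. The saddle point has H6-N2 at 1.27 Å (bond order 0.46), H5-C8 at 1.63 Å (bond order 0.27), H6-N6 at 1.31 Å (bond order 0.44) and B5-H5 at 1.34 Å (bond order 0.64). At the saddle point the four forming and breaking bonds have come 39% of their way on the mean; its class, 36 steps computed alike, has a median of 38%, with eight of ten from 36% to 41%: this step lies inside that span. Cut in two at their median reaction energy, -19.1 kcal/mol, these steps part so: the more downhill half has its saddle points at a median of 38%, the other half at 38%: in this class the two halves do not part clearly; this step is of the less downhill half. The 87 classes computed alike, cut in three by their median reaction energies: in the most downhill third (-107.9 kcal/mol to -31.5 kcal/mol) the classes' saddle points lie at a median of 27%, in the middle third at 39%, in the third at the uphill end (-9.5 kcal/mol to +39.7 kcal/mol) at 51%; this step's class, at -19.1 kcal/mol, is of the middle third; for related steps textbooks know this direction, the more downhill the earlier the saddle point, as the Hammond postulate.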